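`C[CH:5]=[C:1]=O.FC[CH:9]=[O:4]`

Let us take this one slowly, and start with the bonds. Which bonds have to be made and broken here? Two bonds form: C5-C9 is a new bond, and C1-O4 is a new bond. Nothing on the list breaks outright. C5-C1 drops to a single bond, and C9-O4 drops to a single bond. Look at the partners: `C[CH:5]=[C:1]=O` carries its methyl group on C5, and `[O:4]=[CH:9]CF` carries its fluoromethyl group on C9. What do you get? You get `C[C@H:5]1[C:1](=O)[O:4][C@H:9]1CF`, a four-membered ring closed from C5, C1, O4 and C9, with C1 still holding its carbonyl oxygen.

The saddle point and the minima on both sides were optimised at B3LYP-D3(BJ)/def2-SVP, in gas phase. Every other level you meet today is a single point on those geometries. So two questions are open for you. How high is the barrier? And how far does that number differ from one level to another?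

Before any energy, here is the convention: barriers are counted from the separated molecules; unless something else is named they are given in electronic energy, in the gas phase, at B3LYP-D3(BJ)/def2-SVP. At the level of the geometry, the calculation arrives at a barrier of 18.7 kcal/mol in electronic energy above the separated molecules at B3LYP-D3(BJ)/def2-SVP in the gas phase. Now change the functional and keep the basis set, and you have a barrier of 23.9 kcal/mol in electronic energy above the separated molecules at B3LYP/def2-SVP//B3LYP-D3(BJ)/def2-SVP in the gas phase. Next, return to the functional of the geometry and change the basis set, and you come to a barrier of 21.6 kcal/mol in electronic energy above the separated molecules at B3LYP-D3(BJ)/def2-TZVP//B3LYP-D3(BJ)/def2-SVP in the gas phase.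

What about the two ends of the reaction? Take the levels in the same order. For the level of the geometry, the calculation has a reaction energy of -36.2 kcal/mol in electronic energy between the separate, relaxed molecules of the two sides at B3LYP-D3(BJ)/def2-SVP in the gas phase. With the other functional you meet a reaction energy of -31.4 kcal/mol in electronic energy between the separate, relaxed molecules of the two sides at B3LYP/def2-SVP//B3LYP-D3(BJ)/def2-SVP in the gas phase. With the other basis set you meet a reaction energy of -28.6 kcal/mol in electronic energy between the separate, relaxed molecules of the two sides at B3LYP-D3(BJ)/def2-TZVP//B3LYP-D3(BJ)/def2-SVP in the gas phase.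

How big is each difference in the barrier, then? Set each level beside the level of the geometry, functional again ahead of basis set. For the functional, in electronic energy in the gas phase, the change from B3LYP-D3(BJ)/def2-SVP to B3LYP/def2-SVP//B3LYP-D3(BJ)/def2-SVP raises the barrier, counted from the separated molecules, by 5.2 kcal/mol. For the basis set, in electronic energy in the gas phase, the change from B3LYP-D3(BJ)/def2-SVP to B3LYP-D3(BJ)/def2-TZVP//B3LYP-D3(BJ)/def2-SVP raises the barrier, counted from the separated molecules, by 3.0 kcal/mol.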